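Student: In `CC(=O)/[CH:9]=[N+:1](/C)[O-:3].C[C:7]#[CH:4]>>CC(=O)[C@H:9]1[N:1](C)[O:3][C:7](C)=[CH:4]1`, which bonds have to be made and broken, and what does each reacting atom carry?

Tutor: Two bonds have to be made, C9-C4 and O3-C7, and no bond breaks outright: C9-N1 drops to a single bond and C4-C7 drops to a double bond.

As drawn, from left to right, this step is a 1,3-dipolar cycloaddition of a nitrone to an alkyne.

Take the nitrone on the left. Its three reacting atoms form the chain C9, N1, O3. C9 carries one hydrogen and an acetyl group, and a double bond joins it to N1. N1 carries a methyl group and the formal positive charge. O3 is bonded to N1 alone and carries the formal negative charge. N1-O3 is drawn as a single bond on both sides of the arrow.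

The partner is propyne, a chain of three carbons. Its triple bond lies between C4 and C7. C4 is the terminal carbon and carries one hydrogen, and C7 carries the methyl group. The two ends of the alkyne differ, and the reaction as drawn pairs them in one way: the terminal carbon C4 meets C9, and C7, the carbon with the methyl group, meets O3. At the saddle point the reacting atoms form a ring of five atoms.

The product holds a new five-membered ring of one nitrogen, one oxygen and three carbons. It is uncharged, C9 is now a stereocentre that bears the acetyl group, and the ring keeps its double bond at C4-C7.

Both barriers count from the separated molecules, at B3LYP-D3(BJ)/def2-SVP, with geometries and harmonic frequencies of that level, as ideal gases at 298.15 K and 1 atm each; in this class two molecules meet at the saddle point. Added here are the changes in zero-point energy and thermal enthalpy and the entropy term, which is minus the temperature times the change in entropy. In electronic energy 8.6 kcal/mol, in free energy 21.1 kcal/mol: this reaction's correction comes to +12.5 kcal/mol. Two molecules become one unit at the saddle point, so free motion turns into vibration: the entropy term alone comes to +12.1 kcal/mol. In the 201 reactions counted for this class the median correction is +13.1 kcal/mol, four in five from +12.0 kcal/mol to +14.2 kcal/mol; here it lies inside that range. Among these reactions a correction of +13.1 kcal/mol brought the electronic barrier to the one in free energy, within a margin of 1.1 kcal/mol, in at least four cases in five. Here: 8.6 kcal/mol plus 13.1 kcal/mol makes 21.7 kcal/mol, against 21.1 kcal/mol computed: 0.6 kcal/mol apart, inside the margin.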